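On seeing `C[S:6]Cc1ccccc1F.N#C[CH2:4][Br:9]>>C[S@@+:6](Cc1ccccc1F)[CH2:4]C#N.[Br-:9]`, the forecaster reasoned that the lone pair on S6 should attack C4 and push out Br9 as bromide. As drawn, from left to right, this step is a bimolecular alkylation of a sulfide by an alkyl halide to a sulfonium salt. Partner A is `C[S:6]Cc1ccccc1F`, which bears S6, and partner B is `N#C[CH2:4][Br:9]`, which bears C4 and Br9.

What stands around the reacting atoms? S6 carries a methyl group and a benzyl group, and the ring of the benzyl group has a fluorine on the carbon next to the one that bears the methylene. C4 stands between the cyano group and Br9. On the product side S6 is bonded to three carbons and bears the positive charge, and Br9 is a bromide ion. S6-C4 forms and C4-Br9 breaks.

How high should the barrier be? The forecaster judged the two groups on S6 to be mildly donating or neutral. It concluded that S6 would be a normal, soft sulfur of moderate nucleophilic power. The forecaster reasoned that the cyano group would activate C4 for substitution by pulling electron density away. It thought that this group could spread the partial negative charge of the transition state as well. The forecaster argued that bromide should be a good leaving group. From these features the forecaster inferred one figure for the barrier in electronic energy above the separated reactants.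

What shape should the transition state have? The forecaster reasoned that a large, polarizable sulfur would leave S6-C4 stretched past its final length at the saddle point. It expected C4-Br9 to reach a length close to that one. The forecaster argued that charge separation along the path and a product side not strongly downhill should make the step roughly synchronous. It concluded that both partial bonds would be similarly extended and that the transition state would be central.

What do the optimised structures say about the forming bond? For S6-C4 the calculation has an S6-C4 distance of 1.83 Å at the product end of the path and an S6-C4 distance of 2.45 Å at the transition state. The forecast of 2.45 Å for S6-C4 is exactly the calculated value and counts as a hit.

And the breaking bond? The path runs from a C4-Br9 distance of 1.98 Å at the reactant end of the path to a C4-Br9 distance of 2.52 Å at the transition state. The forecast of 2.45 Å for C4-Br9 is 0.07 Å shorter than the calculated value and counts as a hit. The three reacting atoms make an angle S6-C4-Br9 of 171° at the transition state.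

Is there any stop along the way? The path has a single stage.

How far has each bond moved at the saddle point? Charges are IAO charges and bond orders are Wiberg bond orders in the IAO basis. The computed structure carries a bond order of 0.40 for S6-C4 at the transition state and a bond order of 0.43 for C4-Br9. S6-C4 has covered 41% of the way to its product bond order, and C4-Br9 has covered 56% of the way to its product bond order. On average the two forming and breaking bonds stand at 49% of their change in bond order. The blind forecast that the transition state would be central holds: this is a central transition state.

Where does the electron density go? The leaving atom has -0.04 e on Br9 at the reactant end of the path and -0.55 e on Br9 at the transition state. The attacking atom has 0.06 e on S6 at the reactant end of the path and 0.34 e on S6 at the transition state. The carbon between them has -0.30 e on C4 at the reactant end of the path and -0.22 e on C4 at the transition state. Counted by molecule, partner A has given up 0.43 e of charge at the transition state, and partner B has taken up 0.43 e of charge at the transition state.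

Next come the energies. What follows is electronic energy at B3LYP-D3(BJ)/ma-def2-SVP (with p functions on hydrogen) in a conductor-like polarizable continuum model of acetonitrile wherever nothing else is named, with each barrier counted from the separated molecules; the geometries were optimised in that medium too.

Which pair of frontier orbitals stands closer? The gap from the HOMO of partner B to the LUMO of partner A, 7.4 eV, is larger than the gap from the HOMO of partner A to the LUMO of partner B, 4.5 eV.

What does it cost to bring the two molecules into the shape of the saddle point? The electronic distortion energy of partner A at B3LYP-D3(BJ)/ma-def2-SVP (with p functions on hydrogen) in a conductor-like polarizable continuum model of acetonitrile, 0.3 kcal/mol, is smaller than that of partner B, 25.7 kcal/mol. Against this stands an electronic interaction energy of -16.2 kcal/mol between the two distorted partners at the transition state at B3LYP-D3(BJ)/ma-def2-SVP (with p functions on hydrogen) in a conductor-like polarizable continuum model of acetonitrile.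

How does the step end? The overall step has a -4.4 kcal/mol reaction energy in electronic energy between the separate, relaxed molecules of the two sides at B3LYP-D3(BJ)/ma-def2-SVP (with p functions on hydrogen) in a conductor-like polarizable continuum model of acetonitrile.

How high is the pass itself? The calculation arrives at a barrier of 9.8 kcal/mol in electronic energy above the separated molecules at B3LYP-D3(BJ)/ma-def2-SVP (with p functions on hydrogen) in a conductor-like polarizable continuum model of acetonitrile. The blind forecast of 14.0 kcal/mol for the barrier in electronic energy above the separated molecules at B3LYP-D3(BJ)/ma-def2-SVP (with p functions on hydrogen) in a conductor-like polarizable continuum model of acetonitrile lies 4.2 kcal/mol over the calculated value. On the same geometries the more reliable ωB97M-V/def2-TZVP gives this step a barrier of 19.2 kcal/mol.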